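Which bonds change at the labelled atoms in the step `C=CC[N:5]=[N+:4]=[N-:6].c1coc([C:2]#[CH:3])n1>>C=CC[n:5]1[n:4][n:6][c:2](-c2ncco2)[cH:3]1`, and what stands on those atoms?

In the azide, N5 carries an allyl group, a methylene joined to a vinyl end; N4, its neighbour, has the formal positive charge, and N6, at the end of the chain, has the formal negative charge. In the alkyne, C3 is the terminal carbon and carries one hydrogen, while C2 carries an oxazole ring, bonded through the ring carbon that lies between its oxygen and its nitrogen.

The step drawn here, read from left to right, is a 1,3-dipolar cycloaddition of an azide to an alkyne.

Two molecules stand on the left, the azide and the alkyne, and one stands on the right: a neutral triazole, a five-membered ring that runs N5, N4, N6, C2, C3. Two bonds form. N5-C3 is a new bond, which joins the allyl-bearing nitrogen to the hydrogen-bearing carbon. N6-C2 is the other new bond, which joins the charged end of the azide to the oxazole-bearing carbon. As drawn, no pair of bonded atoms comes apart. What is gone is the triple bond between C3 and C2, the azide's chain of cumulated double bonds, and both formal charges.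

The geometries come from B3LYP-D3(BJ)/def2-SVP and stay the same at both levels; reaction energies are differences between the separate, relaxed molecules of the two sides; electronic energies in the gas phase are used throughout.

This step's reaction energy reads -78.3 kcal/mol at B3LYP-D3(BJ)/def2-SVP and -70.4 kcal/mol at B3LYP-D3(BJ)/def2-TZVP: a shift of +7.9 kcal/mol.

Among the 427 steps counted for this class, the shift has a median of +8.2 kcal/mol, eight of ten from +7.1 kcal/mol to +9.3 kcal/mol; this step, one of those counted, lies inside that span.

With a further step of this class in hand, the reaction energy at B3LYP-D3(BJ)/def2-TZVP is estimated as the one at B3LYP-D3(BJ)/def2-SVP plus 8.2 kcal/mol, usually to within 1.1 kcal/mol, that span's farthest reach from its median; what the margin covers is the shift's spread among the counted steps, not the error of either level.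

This step by the rule: -78.3 kcal/mol plus 8.2 kcal/mol comes to -70.1 kcal/mol; the calculation at B3LYP-D3(BJ)/def2-TZVP has -70.4 kcal/mol; 0.3 kcal/mol apart, inside the margin.

How often such an estimate holds was counted on some computed cases of the class; for further cases it may hold less often.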